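The molecule `FC(F)[C:7]#[N+:4][S-:9]` carries a difluoromethyl group on C7. C7 is triply bonded to N4, which bears a formal positive charge, and N4 is bonded to S9, which bears a formal negative charge. In `C[C:1](C)=[CH:6]c1ccco1`, C1 carries two methyl groups, while C6 carries one hydrogen and a furan ring, and C1 and C6 are joined by a double bond. The step as drawn is `FC(F)[C:7]#[N+:4][S-:9].C[C:1](C)=[CH:6]c1ccco1>>C[C:1]1(C)[S:9][N:4]=[C:7](C(F)F)[C@@H:6]1c1ccco1`. Two bonds form: C7-C6 and S9-C1. C7 thus joins the carbon that bears the furan ring, and S9 joins the carbon that bears the methyl groups. C6-C1 drops to a single bond, and C7-N4, drawn triple in the reactant, is drawn double in the product. The product contains a five-membered ring in which sulfur and nitrogen are neighbours.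

As drawn, from left to right, this step is a 1,3-dipolar cycloaddition of a nitrile sulfide to an alkene.

How high is the barrier of this step? And does one saddle point, at one fixed geometry, carry one number, or does the number change with the level used for the energy? A convention comes first: unless something else is named, an energy here is an electronic energy at ωB97M-V/def2-TZVP on geometries from B3LYP-D3(BJ)/def2-SVP in the gas phase, and a barrier is counted from the separated molecules. For this step, the calculation arrives at a barrier in electronic energy above the separated molecules at ωB97M-V/def2-TZVP//B3LYP-D3(BJ)/def2-SVP in the gas phase that comes to 7.5 kcal/mol.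

What happens to that figure when the structures stay the same and only the energy is taken anew? Side by side, the barrier in electronic energy above the separated molecules in the gas phase, always with the saddle point and the minima on both sides as optimised at B3LYP-D3(BJ)/def2-SVP, comes to 3.1 kcal/mol at B3LYP-D3(BJ)/def2-SVP, 14.1 kcal/mol at B3LYP/6-31G(d), 6.4 kcal/mol at M06-2X/6-31G(d), 6.1 kcal/mol at PBE0-D3(BJ)/def2-TZVP and 7.5 kcal/mol at ωB97M-V/def2-TZVP. Each of three levels can also be held against the level of the geometries themselves. Set against B3LYP-D3(BJ)/def2-SVP, B3LYP/6-31G(d)//B3LYP-D3(BJ)/def2-SVP raises the barrier, counted from the separated molecules, by 11.0 kcal/mol, both in electronic energy in the gas phase. The next comparison concerns a different functional on the same small basis set: set against B3LYP-D3(BJ)/def2-SVP, M06-2X/6-31G(d)//B3LYP-D3(BJ)/def2-SVP raises the barrier, counted from the separated molecules, by 3.3 kcal/mol, both in electronic energy in the gas phase. The last comparison brings in the third functional: set against B3LYP-D3(BJ)/def2-SVP, PBE0-D3(BJ)/def2-TZVP//B3LYP-D3(BJ)/def2-SVP raises the barrier, counted from the separated molecules, by 3.1 kcal/mol, both in electronic energy in the gas phase.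

Where does the step lead? The path ends with a reaction energy of -34.9 kcal/mol in electronic energy between the minima at the two ends of the path at B3LYP-D3(BJ)/def2-SVP in the gas phase. The step closes with a reaction energy of -47.7 kcal/mol in electronic energy between the minima at the two ends of the path at ωB97M-V/def2-TZVP//B3LYP-D3(BJ)/def2-SVP in the gas phase.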